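Start with the groups that sit on the reacting atoms in `C[C:1]1(C)[O:3][CH:8]=[C:5]1C#N>>C[C:1](C)=[C:5](C#N)[CH:8]=[O:3]`. What does C1 carry? Two methyl groups, and you will find no hydrogen on it. What does C5 carry? A cyano group, and you find that same group on C5 in the product, `C[C:1](C)=[C:5](C#N)[CH:8]=[O:3]`. C8 carries one hydrogen. O3 carries nothing beyond its two bonds, one to C1 and one to C8. Now look at the neighbours: C5, with its cyano group, is bonded to C1, which holds the methyl groups, so these two substituted positions stand side by side. The reactant, `CC1(C)OC=C1C#N`, has a four-membered ring of three carbons and one oxygen, with one carbon-carbon double bond in it.

The step drawn here, read from left to right, is a four-electron ring opening of a 2H-oxete.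

What has to change to get you from the left side to the right? Go through the neighbours of each atom. O3 has two neighbours in the reactant and one in the product, so O3-C1 breaks. O3-C8 rises to a double bond, and you can read C8 in the product as an aldehyde carbon, with its hydrogen still on it. C5-C1 rises to a double bond. C8-C5 drops to a single bond. Count them up: one bond breaks, no bond forms, and three bonds change their order. No pair of atoms becomes newly bonded, and nothing leaves or comes in, so the two structures are isomers.

What does the product look like, then? It is an open chain. C1 keeps both methyl groups and is doubly bonded to C5. C5 keeps the cyano group and carries the aldehyde carbon C8. Each carbon of the double bond C5-C1 bears two groups and no hydrogen. The cyano group is drawn the same on both sides, and so are the methyl groups. Keep your eye on the four labelled atoms, C1, O3, C8 and C5: they are the ones whose bonds change.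

A bond's progress is the share made of its change in Wiberg bond order from end to end of the path; the energies, electronic, in the gas phase, at B3LYP-D3(BJ)/def2-SVP, count from the minimum at the reactant end of the path. 22.4 kcal/mol is the barrier, -21.9 kcal/mol the reaction energy. The saddle point in numbers: O3-C1 2.10 Å (bond order 0.39). There the breaking bond has come 59% of its way; in its class, 224 steps computed alike, the median is 48% and eight of ten lie between 45% and 57%: this step lies over the upper end of that span. Halved at the median of their reaction energies, -27.5 kcal/mol, these steps show a median of 48% at the saddle points of the more downhill half and of 51% in the other half: 3 points apart, the more downhill half the less far along, but step by step the tie is weak (a correlation of +0.29 between reaction energy and progress; under +0.50): in this class the two halves do not part clearly; this step is of the less downhill half. Three classes, computed alike and ordered by their median reaction energies, each with that median and, behind it, the median of how far the bonds have come at its saddle points: a 1,3-dipolar cycloaddition of a nitrile ylide to a nitrile, 33 steps: -57.3 kcal/mol, 23%; this step's class, 224 steps: -27.5 kcal/mol, 48%; a retro-hetero-Diels-Alder loss of carbon dioxide from a 3,6-dihydro-2-pyranone to a diene, 494 steps: -0.4 kcal/mol, 53%. A next step of this step's class has 9 points to allow for around the class's median: eight of ten or more of its steps keep within that.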